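The groups at the reacting atoms can be read off the drawing: `O=c1o[cH:4][cH:1][cH:3][cH:9]1.c1csc([C:7]#[CH:5])c1>>O=C1O[C@@H:4]2[CH:1]=[CH:3][C@H:9]1[CH:5]=[C:7]2c1cccs1`. The step drawn here, read from left to right, is a Diels-Alder reaction of a 2-pyrone with an alkyne. On the left stands the pyrone `O=c1[cH:9][cH:3][cH:1][cH:4]o1`, a ring with one ring oxygen and a carbonyl group. Its reacting atoms are C4, which carries one hydrogen and is bonded to the ring oxygen, and C9, which carries one hydrogen and is bonded to the carbonyl carbon. Between them lie C1 and C3. The partner is the alkyne `[CH:5]#[C:7]c1cccs1`: C5 is its terminal carbon, with one hydrogen, and C7 carries the thiophene ring, joined at a carbon next to sulfur. On the right stands `O=C1O[C@@H:4]2[CH:1]=[CH:3][C@H:9]1[CH:5]=[C:7]2c1cccs1`, a bicyclic lactone. Two bonds are new: C9-C5 joins the carbon next to the carbonyl group to the terminal alkyne carbon, and C4-C7 joins the carbon on the ring oxygen to the carbon with the thiophene ring. No bond breaks. In the old pyrone ring, C9-C3 and C1-C4 each drop to a single bond, and C3-C1 rises to a double bond. C5-C7, a triple bond in the alkyne, is a double bond in the product. C4 and C9 are the two stereocentres drawn in the product. Reaction energies are differences between the separate, relaxed molecules of the two sides; one set of geometries, optimised at B3LYP-D3(BJ)/def2-SVP, serves both levels; the comparison is of electronic energies in the gas phase. From B3LYP/def2-SVP to B3LYP-D3(BJ)/def2-SVP this step's reaction energy goes from -28.4 kcal/mol to -37.1 kcal/mol, a shift of -8.7 kcal/mol. Over 389 counted steps of this class, the median shift is -9.0 kcal/mol and eight of ten fall between -10.6 kcal/mol and -7.8 kcal/mol; among those counted, this step lies inside that span. For a further step of this class, its reaction energy at B3LYP/def2-SVP less 9.0 kcal/mol stands for the one at B3LYP-D3(BJ)/def2-SVP, with a margin of 1.6 kcal/mol (how far the span above reaches from its median); the margin is on the shift between the two levels alone, not on how accurate either level is. Applied to this step, the rule turns -28.4 kcal/mol into -37.4 kcal/mol (less 9.0 kcal/mol), against -37.1 kcal/mol at B3LYP-D3(BJ)/def2-SVP, 0.3 kcal/mol away, inside the margin.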